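We have two molecules on the board, the diene `[CH2:5]=[CH:3][C:7](=[CH2:8])Cl` and its partner `[CH2:2]=[C:6](Cl)C=O`, and whichever route we draw, much of the story stays put. Two new carbon-carbon bonds close a six-membered ring. Inside that ring, C3-C7 rises to a double bond. C5-C3 drops to a single bond, C7-C8 drops to a single bond, and C6-C2 drops to a single bond.

The fork lies in which ends meet. On the para paths, C5-C6 forms and C8-C2 forms, as in `Cl[C:7]([CH:3]=[CH2:5])=[CH2:8].O=C[C:6](Cl)=[CH2:2]>>O=C[C@@:6]1(Cl)[CH2:5][CH:3]=[C:7](Cl)[CH2:8][CH2:2]1`. On the meta paths the pairing is crossed: C5-C2 forms and C8-C6 forms, as in `Cl[C:7]([CH:3]=[CH2:5])=[CH2:8].O=C[C:6](Cl)=[CH2:2]>>O=C[C@@:6]1(Cl)[CH2:8][C:7](Cl)=[CH:3][CH2:5][CH2:2]1`. Each pairing goes by two names, endo and exo, and that gives us four paths to walk. The para pairing gives `O=C[C@@]1(Cl)CC=C(Cl)CC1` on both its paths. The meta pairing gives `O=C[C@@]1(Cl)CCC=C(Cl)C1` on the endo path and `O=C[C@]1(Cl)CCC=C(Cl)C1` on the exo path. These are mirror images, and the hand drawn is arbitrary: each meta path gives both. At all four transition states the reacting atoms form a ring of six atoms, with the aldehyde's carbonyl group turned s-cis to the reacting C6-C2 double bond.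

What do we want to know? How far has each new bond come at each transition state? How high is each barrier? Does the pairing matter for these, and does the endo or exo name?

We need two conventions on the board. For the bonds, bond orders are Wiberg bond orders in the IAO basis, at B3LYP-D3(BJ)/def2-SVP. For the energies, energies are given in electronic energy at ωB97M-V/def2-TZVP//B3LYP-D3(BJ)/def2-SVP in the gas phase, unless something else is named, and a barrier is counted from the separated molecules.

Let us start with the endo para path. C5-C6 stands at 16% of its change in bond order at the transition state of the endo para path, and C8-C2 stands at 49% of its change in bond order. The two forming bonds have made 32% of their change in bond order on average. The calculation assigns this route a barrier of 15.5 kcal/mol in electronic energy above the separated molecules at ωB97M-V/def2-TZVP//B3LYP-D3(BJ)/def2-SVP in the gas phase on the endo para path.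

Now we cross the pairing and change the name, which brings us to the exo meta path. C5-C2 stands at 48% of its change in bond order at the transition state of the exo meta path, and C8-C6 stands at 20% of its change in bond order. The two forming bonds have made 34% of their change in bond order on average. This route has a barrier of 17.3 kcal/mol in electronic energy above the separated molecules at ωB97M-V/def2-TZVP//B3LYP-D3(BJ)/def2-SVP in the gas phase on the exo meta path.

Back on the para pairing, we take the exo name. C5-C6 stands at 16% of its change in bond order at the transition state of the exo para path, and C8-C2 stands at 49% of its change in bond order. The two forming bonds have made 32% of their change in bond order on average. Here we find a barrier of 16.4 kcal/mol in electronic energy above the separated molecules at ωB97M-V/def2-TZVP//B3LYP-D3(BJ)/def2-SVP in the gas phase on the exo para path.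

That leaves the endo meta path. C5-C2 stands at 48% of its change in bond order at the transition state of the endo meta path, and C8-C6 stands at 20% of its change in bond order. The two forming bonds have made 34% of their change in bond order on average. The computed energy gives a barrier of 16.6 kcal/mol in electronic energy above the separated molecules at ωB97M-V/def2-TZVP//B3LYP-D3(BJ)/def2-SVP in the gas phase on the endo meta path.

Let us put the two para routes side by side. The barrier in electronic energy above the separated molecules at ωB97M-V/def2-TZVP//B3LYP-D3(BJ)/def2-SVP in the gas phase of the endo para path and that of the exo para path lie 0.9 kcal/mol apart, which counts as about the same. In the calculation, the endo para path and the exo para path lie too close to name a winner. Now we look across the pairing: the barrier in electronic energy above the separated molecules at ωB97M-V/def2-TZVP//B3LYP-D3(BJ)/def2-SVP in the gas phase on the exo meta path, 17.3 kcal/mol, is higher than that on the endo para path, 15.5 kcal/mol. For the remaining two routes, the barrier in electronic energy above the separated molecules at ωB97M-V/def2-TZVP//B3LYP-D3(BJ)/def2-SVP in the gas phase on the endo meta path, 16.6 kcal/mol, and that on the exo para path, 16.4 kcal/mol, are about the same.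

What sets the transition states apart? We can ask which new bond has come further. On the para pairing, at the transition state of the endo para path, C8-C2 is further along than C5-C6, and at the transition state of the exo para path, C5-C6 is less advanced than C8-C2. On the meta pairing, at the transition state of the exo meta path, C5-C2 is further along than C8-C6, and at the transition state of the endo meta path, C8-C6 is less advanced than C5-C2. How evenly do the two new bonds form? In rising order of the synchronicity at the transition state: the endo para path, 0.48, and the exo para path, 0.48, about the same; the endo meta path, 0.58, and the exo meta path, 0.59, about the same. And where along the way does each saddle point stand? The transition state is early in all four paths.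

What reaction energies do the four routes come to? In rising order of the reaction energy in electronic energy between the separate, relaxed molecules of the two sides at ωB97M-V/def2-TZVP//B3LYP-D3(BJ)/def2-SVP in the gas phase: the endo para path, -49.6 kcal/mol, and the exo para path, -49.6 kcal/mol, and the endo meta path, -49.4 kcal/mol, and the exo meta path, -49.4 kcal/mol, about the same.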